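`C[C:9]1=[CH:5]C[CH:2]=[CH:1]1.N#C/[CH:4]=[CH:8]\C#N`

Bonds to track: C5-C4 forms and C2-C8 forms, and these are the only two new bonds of the step. Nothing breaks outright. Inside the five-membered ring of `C[C:9]1=[CH:5]C[CH:2]=[CH:1]1`, C5-C9 drops to a single bond and C1-C2 drops to a single bond, while C9-C1 rises to a double bond. In `N#C/[CH:4]=[CH:8]\C#N`, C4-C8 drops to a single bond. The methyl group stands on C9, next to C5; C4 and C8 each carry one cyano group. The product is the bicycle `C[C:9]1=[CH:1][C@H:2]2C[C@@H:5]1[C@H:4](C#N)[C@@H:8]2C#N`, with the ring methylene as the bridge between C2 and C5.

At the saddle point the reacting atoms C5, C9, C1, C2, C8 and C4 form a ring of six atoms, and the approach is the exo one. All stationary points, saddle point and minima on both sides alike, were optimised at B3LYP-D3(BJ)/def2-SVP in the gas phase. Every other level named below is a single point on those geometries.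

Questions for myself. How high is the barrier at the geometry's own level? What does each of the other levels give for the same saddle point? Which way, and by how much, does each differ from the starting number?

Convention, once, so I need not hunt for it later: unless something else is named, an energy here is an electronic energy at B3LYP-D3(BJ)/def2-SVP in the gas phase, and a barrier is counted from the separated molecules.

Start with the geometry's own level, where the climb comes out as a barrier in electronic energy above the separated molecules at B3LYP-D3(BJ)/def2-SVP in the gas phase that comes to 5.3 kcal/mol. The next entry is a barrier in electronic energy above the separated molecules at B3LYP/6-31G(d)//B3LYP-D3(BJ)/def2-SVP in the gas phase that comes to 14.8 kcal/mol. Then there is a barrier in electronic energy above the separated molecules at M06-2X/6-31G(d)//B3LYP-D3(BJ)/def2-SVP in the gas phase that comes to 6.3 kcal/mol. The fourth entry is a barrier in electronic energy above the separated molecules at PBE0-D3(BJ)/def2-SVP//B3LYP-D3(BJ)/def2-SVP in the gas phase that comes to 2.2 kcal/mol. The list of barriers closes with a barrier in electronic energy above the separated molecules at PBE0-D3(BJ)/def2-TZVP//B3LYP-D3(BJ)/def2-SVP in the gas phase that comes to 4.5 kcal/mol.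

Now the reaction energies, same order of levels. From reactants to product the calculation finds a reaction energy in electronic energy between the separate, relaxed molecules of the two sides at B3LYP-D3(BJ)/def2-SVP in the gas phase that comes to -28.6 kcal/mol. Beside it stands a reaction energy in electronic energy between the separate, relaxed molecules of the two sides at B3LYP/6-31G(d)//B3LYP-D3(BJ)/def2-SVP in the gas phase that comes to -20.3 kcal/mol. Third comes a reaction energy in electronic energy between the separate, relaxed molecules of the two sides at M06-2X/6-31G(d)//B3LYP-D3(BJ)/def2-SVP in the gas phase that comes to -35.9 kcal/mol. After that I have a reaction energy in electronic energy between the separate, relaxed molecules of the two sides at PBE0-D3(BJ)/def2-SVP//B3LYP-D3(BJ)/def2-SVP in the gas phase that comes to -38.9 kcal/mol. The fifth value is a reaction energy in electronic energy between the separate, relaxed molecules of the two sides at PBE0-D3(BJ)/def2-TZVP//B3LYP-D3(BJ)/def2-SVP in the gas phase that comes to -34.6 kcal/mol.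

Finally the shifts of the barrier against the geometry's own level, again in that order. In electronic energy in the gas phase, the change from B3LYP-D3(BJ)/def2-SVP to B3LYP/6-31G(d)//B3LYP-D3(BJ)/def2-SVP raises the barrier, counted from the separated molecules, by 9.5 kcal/mol. In electronic energy in the gas phase, the change from B3LYP-D3(BJ)/def2-SVP to M06-2X/6-31G(d)//B3LYP-D3(BJ)/def2-SVP moves the barrier, counted from the separated molecules, by 1.0 kcal/mol, which counts as about the same. In electronic energy in the gas phase, the change from B3LYP-D3(BJ)/def2-SVP to PBE0-D3(BJ)/def2-SVP//B3LYP-D3(BJ)/def2-SVP lowers the barrier, counted from the separated molecules, by 3.1 kcal/mol. In electronic energy in the gas phase, the change from B3LYP-D3(BJ)/def2-SVP to PBE0-D3(BJ)/def2-TZVP//B3LYP-D3(BJ)/def2-SVP moves the barrier, counted from the separated molecules, by 0.8 kcal/mol, which counts as about the same.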